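The question: how does the barrier of one step differ between two levels of theory, and where does that difference place the step among its like? Reading `C#[C:5][C:4](N)(C=C)[C-:9]=[NH2+:7]>>C#[C:5]/[C:9]([NH2:7])=[C:4](\N)C=C` as drawn, C4 carries an amino group, a vinyl group and the ethynyl group through C5, and its fourth bond runs to C9. The steps classed with this one are steps that start from one molecule, taken from a public data set and computed anew; they share one pattern of bonds with it: a carbon-carbon bond forms, a carbon-carbon bond breaks, a carbon-carbon single bond becomes a double bond and a carbon-nitrogen double bond becomes a single bond. The class takes in which changing bonds share an atom and leaves out all else in a structure; in size the members go up to 10 non-hydrogen atoms. The reactant is an open-chain molecule of eight non-hydrogen atoms with two formal charges. C9 bears the negative charge and has two neighbours, C4 and N7, with a double bond to N7. N7 bears the positive charge and two hydrogens. The step is a shift of the ethynyl group from C4 to the neighbouring C9. C9-C5 forms and C4-C5 breaks. C9-N7 drops to a single bond and C4-C9 rises to a double bond. Both formal charges are gone in the product `C#[C:5]/[C:9]([NH2:7])=[C:4](\N)C=C`, an open-chain neutral diamine: the new double bond joins a C9 that now bears the ethynyl group and the amino group of N7 to a C4 that bears its amino group and the vinyl group. Both barriers are electronic energies in the gas phase, counted from the minimum at the reactant end of the path, on geometries from B3LYP-D3(BJ)/def2-SVP. At B3LYP-D3(BJ)/def2-SVP this step's barrier is 20.2 kcal/mol, at ωB97M-V/def2-TZVP 26.7 kcal/mol: a move by +6.5 kcal/mol. In its class, 137 steps computed alike, the same change comes to +3.5 kcal/mol in the median and to between +1.8 kcal/mol and +5.4 kcal/mol in eight of ten: this step lies over the upper end of that span. For a next step computed alike expect the barrier at ωB97M-V/def2-TZVP within 1.9 kcal/mol of its barrier at B3LYP-D3(BJ)/def2-SVP plus the class's median: eight of ten or more of the counted steps lay inside. Left as it stands, this step's 20.2 kcal/mol at B3LYP-D3(BJ)/def2-SVP lies 6.5 kcal/mol from its barrier at ωB97M-V/def2-TZVP; once the median is added the distance is 3.0 kcal/mol (the sum: 23.7 kcal/mol): outside the allowance. This step is itself among the 137 steps counted.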